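In `[CH:7]#[N+:6][CH2-:8].CO/[CH:9]=[CH:3]/C=O>>CO[C@@H:9]1[CH2:8][N:6]=[CH:7][C@H:3]1C=O` the bonds to be made are C7-C3 and C8-C9. As drawn, from left to right, this step is a 1,3-dipolar cycloaddition of a nitrile ylide to an alkene.

Atom by atom, the molecule on the left is the nitrile ylide `[CH:7]#[N+:6][CH2-:8]`. Its three-atom chain runs C7, N6, C8. C7 carries one hydrogen and is drawn with a triple bond to N6. N6 bears the formal positive charge. C8 is a methylene end and bears the formal negative charge, and N6-C8 is drawn single on both sides of the arrow. Neither end of this chain carries any group beyond its hydrogens, so all the decoration in this step comes in with the other molecule.

That other molecule is the alkene `CO/[CH:9]=[CH:3]/C=O`, drawn trans. C9 and C3 are its two alkene carbons, each with one hydrogen. C9 carries a methoxy group through the oxygen. C3 carries an aldehyde group, so a carbonyl carbon sits right beside it. The alkene thus has an oxygen on each side: one directly on C9, the other one carbon out from C3.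

The pairing can be read straight off the labels. C7, the carbon with one hydrogen, ends up on C3, the carbon with the aldehyde group. C8, the methylene end, ends up on C9, the carbon with the methoxy group. Then C3-C9 drops to a single bond.

The product is `CO[C@@H:9]1[CH2:8][N:6]=[CH:7][C@H:3]1C=O`. Its ring has five members, four carbons and one nitrogen. Walking round it gives C9, C8, N6, C7, C3 and back to C9. In this drawing C7 keeps its hydrogen and is doubly bonded to N6, and the whole structure carries no formal charges. The methoxy group stays on C9 and the aldehyde group stays on C3. These two substituted carbons are neighbours in the ring, and both are drawn with defined stereochemistry. The carbon-oxygen bonds of both groups look the same on each side of the arrow. In the calculation the transition state has the aldehyde's carbonyl group s-cis to the reacting C3-C9 double bond.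

A bond's progress is the share made of its change in Wiberg bond order from end to end of the path; the energies, electronic, in the gas phase, at B3LYP-D3(BJ)/def2-SVP, count from the complex of the two partners. 9.2 kcal/mol is the barrier, -53.9 kcal/mol the reaction energy. The saddle point in numbers: C7-C3 2.51 Å (bond order 0.19) and C8-C9 2.26 Å (bond order 0.33). 26%: so far, on the mean, the two forming bonds have come at the saddle point; over 166 steps of the class, computed alike, the median is 23%, and the middle eight tenths run from 17% to 27%: this step lies at the upper edge of that span, within a point of its end. Halved at the median of their reaction energies, -61.9 kcal/mol, these steps show a median of 22% at the saddle points of the more downhill half and of 24% in the other half: in this class the bonds have come less far at the saddle points of the more downhill steps; this step is of the less downhill half. From class to class: of the 87 classes computed alike, the third whose median reaction energies are the most downhill (-107.9 kcal/mol to -31.5 kcal/mol) has its classes' saddle points at a median of 27%, the middle third 39%, the third at the uphill end (-9.5 kcal/mol to +39.7 kcal/mol) 51%; this step's class, at -61.9 kcal/mol, is of the first third; for related steps textbooks know this direction, the more downhill the earlier the saddle point, as the Hammond postulate. On a next step of this step's class allow for 6 points to either side of the class's median: eight of ten or more of its steps lie within that; less far the more downhill that next step is. For steps of this kind the more reliable ωB97M-V/def2-TZVP puts the reaction energy about 8 kcal/mol lower than B3LYP-D3(BJ)/def2-SVP does, which would make it about -62 kcal/mol for this step. At ωB97M-V/def2-TZVP the median reaction energy for this step's class would be about -70 kcal/mol in place of -61.9 kcal/mol.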